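In the reaction as drawn, `C/[N+:4]([CH2-:1])=[CH:3]\C#N.N#CC[CH:8]=[CH2:5]>>C[N:4]1[CH2:1][C@@H:8](CC#N)[CH2:5][C@@H:3]1C#N`, a cyano group sits directly on C3 of one reactant, and a cyanomethyl group sits on C8 of the other. The step drawn here, read from left to right, is a 1,3-dipolar cycloaddition of an azomethine ylide to an alkene. The ylide `C/[N+:4]([CH2-:1])=[CH:3]\C#N` is built on the three-atom unit C1, N4, C3. N4 carries the formal positive charge, a methyl group, a single bond to C1 and a double bond to C3. C1 is a methylene end with the formal negative charge, and C3 bears one hydrogen besides its cyano group. The alkene `N#CC[CH:8]=[CH2:5]` has a terminal methylene carbon, C5, doubly bonded to C8, and C8 bears one hydrogen and the cyanomethyl group. Neither cyano group takes part in the bond changes. Two new carbon-carbon bonds are needed. C3-C5 forms between the cyano-bearing end of the ylide and the terminal carbon of the alkene. C1-C8 forms between the methylene end of the ylide and the substituted carbon of the alkene. C5-C8 drops to a single bond in the same step. The transition state of this step has the exo shape. The product `C[N:4]1[CH2:1][C@@H:8](CC#N)[CH2:5][C@@H:3]1C#N` contains a new five-membered ring of N4, C1, C8, C5 and C3. The formal charges are gone: N4 is a neutral amine nitrogen with three single bonds, one of them to its methyl group. C3 bears the cyano group and one hydrogen, C8 bears the cyanomethyl group and one hydrogen, and C1 and C5 are ring methylene carbons. C3 and C8 are drawn as stereocentres. Barriers from the complex of the two partners, in electronic energy, in the gas phase, on geometries optimised at B3LYP-D3(BJ)/def2-SVP. Counted from the separated molecules this step's barrier at B3LYP/def2-SVP is 6.5 kcal/mol: the two first bind to a complex 0.7 kcal/mol below them, and it is from that complex that the climb to the saddle point starts; so the barriers here count from it. Keep basis-set superposition in mind: with a double-zeta basis, partners that sit close use each other's basis functions, so the complex and the saddle point both come out a few kcal/mol too low relative to the separated molecules. 7.2 kcal/mol at B3LYP/def2-SVP, 4.8 kcal/mol at B3LYP-D3(BJ)/def2-SVP: this step's barrier moves by -2.4 kcal/mol between the two. Eight of ten of the 308 steps of its class computed alike show a move between -3.2 kcal/mol and -1.3 kcal/mol, with a median of -2.1 kcal/mol: this step lies inside that span. The barrier at B3LYP/def2-SVP with the class's median added came within 1.1 kcal/mol of the barrier at B3LYP-D3(BJ)/def2-SVP in eight of ten or more of these steps: allow for as much on a next step of the class. On this step itself 7.2 kcal/mol with the median added gives 5.1 kcal/mol, 0.3 kcal/mol from the 4.8 kcal/mol at B3LYP-D3(BJ)/def2-SVP: within that allowance; without the median added the miss is 2.4 kcal/mol; this step is one of the 308 steps counted.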